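Which groups sit on the reacting atoms? As drawn, the step is `[CH:1]#[N+:9][NH-:6].CCC[CH:5]=[CH2:8]>>CCC[C@H:5]1[CH:1]=[N:9][NH:6][CH2:8]1`. As drawn, from left to right, this step is a 1,3-dipolar cycloaddition of a nitrile imine to an alkene.

Two molecules stand on the left. One of them, `[CH:1]#[N+:9][NH-:6]`, is a chain of three heavy atoms, C1, N9 and N6. C1 carries one hydrogen and a triple bond to N9. N9 bears a formal positive charge and no hydrogen. N6 bears a formal negative charge and one hydrogen. The other, `[CH2:8]=[CH:5]CCC`, is an alkene with a propyl chain on C5, which also carries one hydrogen. Its partner C8 is a methylene end with two hydrogens. The propyl chain is the one group beyond hydrogen on any of these atoms.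

Which bonds change? Two bonds form. C1-C5 joins the carbon end of the chain to the alkene carbon with the propyl chain, and N6-C8 joins the nitrogen end to the methylene carbon. C5-C8 drops to a single bond. C1-N9 is drawn as a triple bond on the left and as a double bond on the right. N9-N6 is drawn as a single bond on both sides.

What is new in the product? `CCC[C@H:5]1[CH:1]=[N:9][NH:6][CH2:8]1` holds a five-membered ring, and its two formal charges are gone. C5 now bears the propyl chain, one hydrogen and two ring bonds, and it is drawn as a stereocentre. C1 keeps its hydrogen, and N6 keeps its own.

How high is the barrier of this step?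

Geometries from B3LYP-D3(BJ)/def2-SVP; on them electronic energies in the gas phase, barriers from the separated molecules. From B3LYP-D3(BJ)/def2-SVP to B3LYP-D3(BJ)/def2-TZVP this step's barrier goes from 5.9 kcal/mol to 8.0 kcal/mol: by +2.1 kcal/mol. The class's own record, 173 steps computed alike: a median move of +2.6 kcal/mol, eight of ten from +2.1 kcal/mol to +3.9 kcal/mol: this step lies at the lower edge of that span. The barrier at B3LYP-D3(BJ)/def2-SVP with the class's median added came within 1.3 kcal/mol of the barrier at B3LYP-D3(BJ)/def2-TZVP in eight of ten or more of these steps: allow for as much on a next step of the class. This step's own sum, 8.5 kcal/mol, misses its barrier at B3LYP-D3(BJ)/def2-TZVP by 0.5 kcal/mol: within the allowance.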